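The bonds to be made and broken can be read off the drawing: `CC(=O)c1cccc([C:9]#[N+:1][S-:4])c1.N#C[C:8]#[C:5]C#N>>CC(=O)c1cccc(-[c:9]2[n:1][s:4][c:5](C#N)[c:8]2C#N)c1`. C9-C8 has to be made, S4-C5 has to be made, and nothing has to be broken outright. The step drawn here, read from left to right, is a 1,3-dipolar cycloaddition of a nitrile sulfide to an alkyne.

Take the nitrile sulfide. Its reacting chain is three atoms long: C9, N1 and S4. C9 is triple-bonded to N1, N1 carries the formal plus charge, and S4 stands at the end of the chain with the formal minus charge. S4 carries no other group. C9 is the carbon that bears the benzene ring. That ring has an acetyl group meta to C9, so one ring carbon stands between the two substituted ring carbons. The acetyl group takes no part in the bond changes: its carbon-oxygen double bond is drawn unchanged on both sides.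

Now the alkyne. It is a chain of four carbons with a nitrogen at each end. C8 and C5 are the two triple-bonded carbons in the middle, and each bears one cyano group. Neither carries a hydrogen. As drawn, the two ends of this triple bond carry identical groups, and only the atom labels tell C8 from C5 in the reactant.

The drawn product shows how the ends meet: C9 joins C8, and S4 joins C5. The product holds a five-membered ring of three carbons, one nitrogen and one sulfur. In that ring, N1 stands between C9 and S4, and S4 is bonded to N1 and C5. C5 keeps its cyano group and stands next to sulfur. C8 keeps its cyano group and stands next to C9, which still bears the acetyl-substituted benzene ring. The two cyano groups therefore stand on neighbouring ring carbons. The nitrogen-sulfur bond is present on both sides of the drawing. C9-N1 is drawn triple in the nitrile sulfide and C8-C5 is drawn triple in the alkyne; in the product both are bonds of the new ring, and neither is drawn triple. The cyano triple bonds are drawn unchanged, and the product carries no formal charges.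

Energies are electronic, at B3LYP-D3(BJ)/def2-SVP in the gas phase, counted from the complex of the two partners; how far a bond has come means the share made of its change in Wiberg bond order between the path's two ends. 9.3 kcal/mol is the barrier, -68.7 kcal/mol the reaction energy. The saddle point in numbers: C9-C8 2.47 Å (bond order 0.18) and S4-C5 2.48 Å (bond order 0.31). The 205 steps of its class, computed alike, have a median of 18% for how far the two forming bonds have come at the saddle point, and eight of ten lie between 16% and 20%; here it is 20% on the mean: this step lies at the upper edge of that span, within a point of its end. These steps split at their median reaction energy, -75.4 kcal/mol: the more downhill half has its saddle points at a median of 17%, the other half at 19%: in this class the bonds have come less far at the saddle points of the more downhill steps; this step is of the less downhill half. Its class beside two others computed alike, in the order of their median reaction energies; each gives that median and the median of how far the bonds have come at the saddle points: this step's own class, 205 steps: -75.4 kcal/mol, 18%; 162 steps of the kind a [3,3]-sigmatropic rearrangement of an allylic cyanate or thiocyanate to an isocyanate or isothiocyanate: -29.8 kcal/mol, 38%; 158 steps of the kind a loss of carbon monoxide from a furan-2,3-dione to an alpha-oxoketene: +18.8 kcal/mol, 69%. In this step's class the bonds have come within 2 points of the class's median in eight of ten or more of the steps: so much to allow for on a next step of the class; less far the more downhill that next step is. For steps much like this one the more reliable ωB97M-V/def2-TZVP puts the reaction energy about 14 kcal/mol lower than B3LYP-D3(BJ)/def2-SVP does, which would make it about -83 kcal/mol for this step. At ωB97M-V/def2-TZVP the median reaction energy for this step's class would be about -83 kcal/mol in place of -75.4 kcal/mol.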